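The chain `C[C:9](=O)[CH2:8]C[C:5](=O)[O:1]O` carries a ketone at one end and a peroxy acid group at the other. C9 is the ketone carbon, bonded to a methyl group and to the carbonyl oxygen. C8 is the methylene next to C9. A further methylene stands between C8 and C5, the carbonyl carbon of the peroxy acid group. O1 is bonded to C5 and bears the terminal hydroxyl.

What does the step do to these four atoms? The step as drawn is `C[C:9](=O)[CH2:8]C[C:5](=O)[O:1]O>>O=[C:5]1C[CH2:8]1.C[C:9](=O)[O:1]O`. C8-C5 forms and C9-O1 forms, while C8-C9 breaks and C5-O1 breaks. C5, C8 and the methylene between them close a three-membered ring in `O=C1CC1`. C9, with its methyl group, takes up O1 and the hydroxyl in `CC(=O)OO`.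

What shape has the saddle point? The saddle point and the minima on both sides were optimised at B3LYP-D3(BJ)/def2-SVP in gas phase, and at the saddle point C8, C9, O1 and C5 form a ring of four atoms. Every other level here is a single point on those structures.

How high is that saddle point, and how far does the number differ from level to level? Barriers are counted from the minimum at the reactant end of the path; unless something else is named they are given in electronic energy, in the gas phase, at B3LYP-D3(BJ)/def2-SVP. The optimisation itself yields a barrier of 87.7 kcal/mol in electronic energy above the minimum at the reactant end of the path at B3LYP-D3(BJ)/def2-SVP in the gas phase.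

What do the single points give for the barrier? The first of them gives a barrier of 88.7 kcal/mol in electronic energy above the minimum at the reactant end of the path at B3LYP/def2-SVP//B3LYP-D3(BJ)/def2-SVP in the gas phase. Next stands a barrier of 90.3 kcal/mol in electronic energy above the minimum at the reactant end of the path at M06-2X/def2-TZVP//B3LYP-D3(BJ)/def2-SVP in the gas phase. The third of them gives a barrier of 90.9 kcal/mol in electronic energy above the minimum at the reactant end of the path at ωB97M-V/def2-TZVP//B3LYP-D3(BJ)/def2-SVP in the gas phase.

And how far apart do the two ends of the path lie? The optimisation assigns the step a reaction energy of 39.8 kcal/mol in electronic energy between the minima at the two ends of the path at B3LYP-D3(BJ)/def2-SVP in the gas phase. The first single point yields a reaction energy of 38.8 kcal/mol in electronic energy between the minima at the two ends of the path at B3LYP/def2-SVP//B3LYP-D3(BJ)/def2-SVP in the gas phase. The second yields a reaction energy of 39.5 kcal/mol in electronic energy between the minima at the two ends of the path at M06-2X/def2-TZVP//B3LYP-D3(BJ)/def2-SVP in the gas phase. The third yields a reaction energy of 41.3 kcal/mol in electronic energy between the minima at the two ends of the path at ωB97M-V/def2-TZVP//B3LYP-D3(BJ)/def2-SVP in the gas phase.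

How large is each shift of the barrier against the level of the geometry? For the first single point, in electronic energy in the gas phase, the change from B3LYP-D3(BJ)/def2-SVP to B3LYP/def2-SVP//B3LYP-D3(BJ)/def2-SVP moves the barrier, counted from the minimum at the reactant end of the path, by 1.0 kcal/mol, which counts as about the same. For the second, in electronic energy in the gas phase, the change from B3LYP-D3(BJ)/def2-SVP to M06-2X/def2-TZVP//B3LYP-D3(BJ)/def2-SVP raises the barrier, counted from the minimum at the reactant end of the path, by 2.7 kcal/mol. For the third, in electronic energy in the gas phase, the change from B3LYP-D3(BJ)/def2-SVP to ωB97M-V/def2-TZVP//B3LYP-D3(BJ)/def2-SVP raises the barrier, counted from the minimum at the reactant end of the path, by 3.2 kcal/mol.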